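The bonds to make and break can be read straight from the drawing: `CC[CH:2]=[N+:4]=[N-:3].C[C:9]([N+](=O)[O-])=[CH2:6]>>CC[C@H:2]1[N:4]=[N:3][C@:9](C)([N+](=O)[O-])[CH2:6]1`. C2-C6 and N3-C9 are the two new bonds. C2-N4 drops to a single bond, and C6-C9 drops to a single bond. Nothing leaves: every atom of the two starting materials ends up in the one product. N4-N3 is drawn as a double bond on both sides of the arrow.

Start with the diazo compound `CC[CH:2]=[N+:4]=[N-:3]`. Its carbon, C2, carries an ethyl group and one hydrogen. Next to it stands N4, the middle nitrogen, with the formal plus charge, and at the end of the chain stands N3 with the formal minus charge. The other starting material is the alkene `[CH2:6]=[C:9](C)[N+](=O)[O-]`. One end of its double bond, C6, is a plain methylene. The other end, C9, carries a methyl group and the nitro group, and it has no hydrogen.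

Now look at which end joins which. C2 of the diazo compound takes C6, the methylene end, and N3 takes C9, the carbon with the nitro group. The product `CC[C@@H:2]1[CH2:6][C@@:9](C)([N+](=O)[O-])[N:3]=[N:4]1` is a five-membered ring, running C2, N4, N3, C9, C6 and back to C2, with the nitrogen-nitrogen double bond inside it. C9 now has four different neighbours: the methyl group, the nitro group, N3 and C6. C2 has its ethyl group, its hydrogen, N4 and C6, and both carbons are drawn as stereocentres. At the saddle point between the two sides, the reacting atoms C2, N4, N3, C9 and C6 form a ring of five atoms.

Each number in a solvent rests on single points at the gas-phase geometries, in electronic energy at B3LYP-D3(BJ)/def2-SVP, and is set against the gas phase; the barrier is counted from the complex of the two partners; up to 0.5 kcal/mol counts as about the same. For this saddle point the calculation gives a barrier of 8.9 kcal/mol in the gas phase. C6 carries two hydrogens on both sides of the arrow. In acetonitrile the conductor-like model lowers the barrier by 3.3 kcal/mol and SMD lowers it by 3.1 kcal/mol. C9 carries the nitro group on both sides of the arrow. In toluene the conductor-like model lowers the barrier by 1.7 kcal/mol and SMD lowers it by 1.3 kcal/mol. C2 carries the ethyl group on both sides of the arrow. Of the two solvents in the conductor-like model, acetonitrile gives the lower barrier, by 1.6 kcal/mol. Charges are IAO charges. The labelled atoms are C2, N3 and N4 of the diazo compound and C6 and C9 of the alkene, and at them C2-C6 and N3-C9 form and C2-N4 and C6-C9 drop to a single bond. At the transition state the labelled atoms bear 0.34 e less charge, signs aside, than at the reactant end of the path. In every 100 steps computed alike whose labelled atoms bear over 0.10 e less charge, signs aside, at the transition state, acetonitrile in the conductor-like model lowers the barrier in 31, raises it in 33 and leaves it about the same in 36: this step belongs to the 31 with the lower barrier; in SMD acetonitrile lowers this step's barrier.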